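The bonds that have to be broken in `N#C[C:4]1=[C:10](C#N)[C@@H:11]2[CH2:2][CH2:6][C@H:7]1[CH:1]=[C:9]2c1ccc(F)cc1>>N#C[c:4]1[c:10](C#N)[cH:11][c:9](-c2ccc(F)cc2)[cH:1][cH:7]1.[CH2:2]=[CH2:6]` are C11-C2 and C7-C6. As drawn, from left to right, this step is a retro-Diels-Alder loss of an alkene from a bicyclooctadiene to an arene. The reactant, `N#C[C:10]1=[C:4](C#N)[C@@H:7]2[CH:1]=[C:9](c3ccc(F)cc3)[C@H:11]1[CH2:2][CH2:6]2`, has two bridgeheads, C11 and C7, and three bridges of two carbons each run between them: C10 and C4, C9 and C1, C2 and C6. A double bond joins C4 and C10, and each of these two atoms carries a cyano group. A second double bond joins C1 and C9; C1 carries one hydrogen, and C9 bears a fluorophenyl group with its fluorine in the para position of that ring. C2 and C6 are methylene carbons joined by a single bond. Each bridgehead is a saturated carbon with one hydrogen. With C11-C2 and C7-C6 gone, the C2 and C6 unit leaves as ethene, `[CH2:2]=[CH2:6]`. In that molecule C6-C2 rises to a double bond. The atoms C11, C10, C4, C7, C1 and C9 make up the benzene ring of the other product, `N#C[c:4]1[c:10](C#N)[cH:11][c:9](-c2ccc(F)cc2)[cH:1][cH:7]1`. In this ring C11-C10, C11-C9, C4-C7 and C7-C1, drawn single in the reactant, gain double-bond character, while C10-C4 and C1-C9, drawn double there, give up part of theirs. The two cyano groups stand on the neighbouring ring atoms C4 and C10, and C9 lies para to C4. Energies, geometries and harmonic frequencies alike come from B3LYP-D3(BJ)/def2-SVP, gas phase; both reaction energies are taken between the separate, relaxed molecules of the two sides, the reactant side's energy being taken off the product side's; the class is one in which one molecule becomes two. This step has an electronic reaction energy of 4.4 kcal/mol; with zero-point energy it stands at -0.4 kcal/mol: a correction of -4.8 kcal/mol. The correction is a change in zero-point energy, the energy that every vibration keeps even at absolute zero: one molecule ends as two, so some vibrations have turned into free motion, and the product side holds less zero-point energy. Taking every class together, over 8,144 computed steps in which one molecule becomes two, none larger than 24 non-hydrogen atoms, the corrections centre on a median of -3.8 kcal/mol, with four in five between -5.0 kcal/mol and -2.4 kcal/mol; so a step of no known class is estimated by its electronic reaction energy less 3.8 kcal/mol, with 1.4 kcal/mol as the margin. Narrowed to this class (149 counted steps) the median correction is -4.4 kcal/mol and four in five fall between -4.9 kcal/mol and -3.6 kcal/mol; the step told here stands inside that range. With the class known, take 4.4 kcal/mol off a further step's electronic reaction energy to get the one with zero-point energy, with a margin of 0.8 kcal/mol, as far as that range reaches from the median; such a margin covers the correction alone and says nothing of how accurate either reaction energy is. Worked on this step, the rule by the count of molecules gives 0.6 kcal/mol; computed: -0.4 kcal/mol; 1.0 kcal/mol apart, inside the count's margin of 1.4 kcal/mol. The class's rule yields 4.4 kcal/mol less 4.4 kcal/mol, that is 0.0 kcal/mol, and leaves 0.4 kcal/mol to the computed -0.4 kcal/mol: inside the class's margin of 0.8 kcal/mol; on this step the class's rule is the closer of the two.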